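Notes to self on this step: `CC[S@@:6]([CH2:2][CH3:4])=[N:1]S(=O)(=O)C1CC1>>[CH2:4]=[CH2:2].CC[S:6][NH:1]S(=O)(=O)C1CC1`. The forecaster's first thought from the structures alone was that N1, with its lone pair, would reach over to H4 on C4.

Reading the drawing first. S6 carries two ethyl groups and a double bond to N1, and N1 carries a sulfonyl group whose sulfur bears a cyclopropyl ring. The labelled ethyl group has C2 on sulfur, C4 at its end and H4 on C4. H4-N1 forms, H4-C4 breaks and C2-S6 breaks. C4-C2 rises to a double bond, so ethylene leaves, and S6 keeps the other ethyl group while S6-N1 drops to a single bond. As drawn, from left to right, this step is a syn elimination of a sulfilimine over five centres, the nitrogen taking the beta hydrogen, giving an alkene and a sulfenamide.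

Back to the forecast. The forecaster reasoned that the sulfonyl group on N1 would pull electron density away and make the nitrogen less basic. That should make taking the hydrogen somewhat harder than for an unsubstituted imine nitrogen. The forecaster judged that the elimination would still be reasonably easy. The departing ethyl group was expected to have no special stabilisation. An unactivated C4 was expected to give H4 no acidifying help. The forecaster judged these points sufficient to fix one figure for the barrier.

The forecaster reasoned that the hydrogen would sit roughly midway between C4 and N1 with C2-S6 clearly stretched. Those ideas were expected to fix one distance for H4-N1 and another for C2-S6. The forecaster reasoned that bond breaking and bond forming would both be advanced but incomplete. The new carbon-carbon double bond was expected to be only partly formed. A transition state near the middle of the path should result.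

Now the calculation, starting with the height of the step. What follows is electronic energy at ωB97M-V/def2-TZVP on geometries from B3LYP-D3(BJ)/def2-SVP in the gas phase, with each barrier counted from the minimum at the reactant end of the path, wherever nothing else is named. Here is the barrier across the methods: the barrier in electronic energy above the minimum at the reactant end of the path in the gas phase, always with the saddle point and the minima on both sides as optimised at B3LYP-D3(BJ)/def2-SVP, comes to 23.0 kcal/mol at B3LYP-D3(BJ)/def2-SVP, 32.9 kcal/mol at M06-2X/def2-TZVP, 30.1 kcal/mol at PBE0-D3(BJ)/def2-TZVP, 27.6 kcal/mol at ωB97X-D/def2-SVP and 34.1 kcal/mol at ωB97M-V/def2-TZVP. The blind forecast of 28.0 kcal/mol for the barrier in electronic energy above the minimum at the reactant end of the path at ωB97M-V/def2-TZVP//B3LYP-D3(BJ)/def2-SVP in the gas phase was 6.1 kcal/mol too low. The energy balance of the whole step comes to a reaction energy of 2.0 kcal/mol at ωB97M-V/def2-TZVP//B3LYP-D3(BJ)/def2-SVP in the gas phase, in electronic energy, between the minima at the two ends of the path.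

Next, the geometry of the saddle point, beginning with the hydrogen. In the calculation, the carbon side opens with an H4-C4 distance of 1.10 Å at the reactant end of the path, and the saddle point has an H4-C4 distance of 1.29 Å at the transition state. On the nitrogen side, the path finishes on an H4-N1 distance of 1.02 Å at the product end of the path, and the saddle point stands at an H4-N1 distance of 1.41 Å at the transition state. The forecast of 1.35 Å for H4-N1 was 0.06 Å too short, which counts as a hit.

Over at sulfur, the path opens on a C2-S6 distance of 1.83 Å at the reactant end of the path, and the saddle point carries a C2-S6 distance of 2.40 Å at the transition state. The forecast of 2.25 Å for C2-S6 was 0.15 Å too short, which counts as a hit. The optimised structure also has an angle H4-C4-C2-S6 of -2° at the transition state.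

What about the electrons? Bond orders are Wiberg bond orders in the IAO basis and charges are IAO charges, at B3LYP-D3(BJ)/def2-SVP. For sulfur, the path starts with S6 with a charge of 0.88 e at the reactant end of the path and reaches S6 with a charge of 0.50 e at the transition state. For nitrogen, it starts with N1 with a charge of -1.00 e at the reactant end of the path and reaches N1 with a charge of -0.83 e at the transition state.

Bond orders at the saddle point are a bond order of 0.37 for H4-N1, a bond order of 0.53 for H4-C4 and a bond order of 0.44 for C2-S6. The carbon-carbon bond stands at a bond order of 1.37 for C4-C2.

How far has each bond come? H4-N1 stands at 42% of its change in bond order, and H4-C4 stands at 45% of its change in bond order. H4-C4 and H4-N1 are about equally far along at the transition state. For the sulfur-carbon bond, C2-S6 stands at 53% of its change in bond order at the transition state. Over the set, the three forming and breaking bonds have made 47% of their change in bond order on average. Turning to where the saddle point lies on the path: the blind forecast that the transition state would be central holds: the saddle point is central.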